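Which bonds have to be made and broken between the labelled atoms in `O=C[C:6](/[CH:4]=[CH:1]\[CH:3]=[CH2:5])=[O:2]>>O=C[C:6]1=[CH:4][CH:1]=[CH:3][CH2:5][O:2]1`?

As drawn, from left to right, this step is a 6 pi electrocyclic ring closure.

C5-O2 is the new bond: it joins the methylene end of the chain, C5, to O2, the ketone oxygen. C5-C3 drops to a single bond, C1-C4 drops to a single bond, and C6-O2 drops to a single bond. C3-C1 rises to a double bond, and C4-C6 rises to a double bond. No bond breaks outright. The reactant is an open-chain dienyl ketone whose ketone carbon, C6, also bears a formyl group. Its C1-C4 double bond is drawn cis, with C3 and C6 on the same side. The product is a pyran, a six-membered ring holding one oxygen. At the reacting atoms, C5 carries two hydrogens, C6 carries the formyl group, and C3, C1 and C4 carry one hydrogen each.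

Both levels are run on one set of geometries, from B3LYP-D3(BJ)/def2-SVP; each reaction energy is taken between the reactant and the product, each at its lowest located minimum; all energies are electronic energies in the gas phase. The reaction energy of this step is -3.6 kcal/mol at B3LYP-D3(BJ)/def2-SVP, -1.7 kcal/mol at B3LYP-D3(BJ)/def2-TZVP: a shift of +1.9 kcal/mol. Over 178 counted steps of this class, the median shift is +2.9 kcal/mol, with eight of ten between +2.0 kcal/mol and +3.5 kcal/mol; this step is among those counted and lies under that span. With a further step of this class in hand, the reaction energy at B3LYP-D3(BJ)/def2-TZVP is estimated as the one at B3LYP-D3(BJ)/def2-SVP plus 2.9 kcal/mol, allowing 0.9 kcal/mol (how far the span above reaches from its median); the margin is on the shift between the two levels alone, not on how accurate either level is. Worked on this step, -3.6 kcal/mol plus 2.9 kcal/mol makes -0.7 kcal/mol; the calculation at B3LYP-D3(BJ)/def2-TZVP has -1.7 kcal/mol, 1.0 kcal/mol away, outside the margin.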